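Begin at the reactant end of the path, before any bond has started to change, and look at the two molecules as drawn: `C/[CH:6]=[S+:5]/[O-:9].C=CC(=O)[CH:3]=[CH2:4]>>C=CC(=O)[C@@H:3]1[C@H:6](C)[S:5][O:9][CH2:4]1`. As drawn, from left to right, this step is a 1,3-dipolar cycloaddition of a sulfine (a thiocarbonyl oxide) to an alkene.

What do you have on the left? One partner is the sulfine, a chain of three heavy atoms: C6, S5 and O9. C6 is joined to S5 by a double bond and S5 is joined to O9 by a single bond, and the drawing puts a formal positive charge on S5 and a formal negative charge on O9. The other partner is a ketone with a vinyl group on each side of its carbonyl carbon. One of these vinyl groups takes part, the one drawn with the carbon-carbon double bond C3-C4. The carbonyl group and the second vinyl group appear unchanged on the right.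

What do the reacting atoms carry? C6 bears a methyl group and one hydrogen. S5 and O9 bear no further group. C3 bears one hydrogen and is attached directly to the carbonyl carbon. C4 is a methylene end with its two hydrogens.

Which bonds change? Two bonds form, both between the partners. C6-C3 joins the carbon end of the sulfine to the carbon that holds the carbonyl group, and O9-C4 joins the oxygen end of the sulfine to the methylene end. C6-S5 drops to a single bond, and C3-C4 drops to a single bond. S5-O9 is drawn as a single bond on both sides. No bond in this step breaks.

And what stands on the right? The product holds a ring of five atoms, running C3, C6, S5, O9, C4 and back to C3, with sulfur and oxygen as neighbours. It carries no formal charges. The methyl group sits on C6, the carbonyl group sits on the adjacent C3, and both of these ring carbons are drawn as stereocentres.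

Between the two ends lies the transition state, where the reacting atoms form a ring of five atoms; the approach is endo, and the ketone's carbonyl group lies s-cis to the reacting double bond C3-C4. The path was traced from that saddle point down to both ends.

Counted from the complex of the two partners, the energies are electronic, at B3LYP-D3(BJ)/def2-SVP in the gas phase; how far a bond has come is measured by the share made of its change in Wiberg bond order from end to end of the path. This step's barrier is 10.3 kcal/mol and its reaction energy -33.4 kcal/mol. At the saddle point C6-C3 measures 2.45 Å (bond order 0.27) and O9-C4 measures 1.89 Å (bond order 0.48). At the saddle point the two forming bonds have come 37% of their way on the mean; its class, 299 steps computed alike, has a median of 37%, with eight of ten from 33% to 39%: this step lies inside that span. Of these steps the half with a reaction energy of -30.6 kcal/mol or under has its saddle points at a median of 36%, the other half at 38%: in this class the bonds have come less far at the saddle points of the more downhill steps; this step is of the more downhill half. Over 87 classes computed alike the classes' saddle points lie at a median of 27% in the most downhill third of the classes, by their median reaction energies (-107.9 kcal/mol to -31.5 kcal/mol), of 39% in the middle third and of 51% in the third at the uphill end (-9.5 kcal/mol to +39.7 kcal/mol); this step's class, at -30.6 kcal/mol, stands in the middle third; for related steps textbooks know this direction, the more downhill the earlier the saddle point, as the Hammond postulate. In this step's class the bonds have come within 4 points of the class's median in eight of ten or more of the steps: so much to allow for on a next step of the class; less far the more downhill that next step is. The def2-SVP basis is too small for the bonds of oxidised sulfur. On the same geometries the more reliable ωB97M-V/def2-TZVP gives this step a barrier of 17.9 kcal/mol and a reaction energy of -28.7 kcal/mol. At ωB97M-V/def2-TZVP the median reaction energy for this step's class would be about -27 kcal/mol in place of -30.6 kcal/mol.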